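`[CH:8]#[N+:3][O-:1].CCN(C)[C:6]#[N:9]`

One group separates these two reactions: C8 carries a hydrogen in one member and a trifluoromethyl group in the other. The hydrogen member is drawn as `[CH:8]#[N+:3][O-:1].CCN(C)[C:6]#[N:9]>>CCN(C)[c:6]1[o:1][n:3][cH:8][n:9]1`, and the trifluoromethyl member as `FC(F)(F)[C:8]#[N+:3][O-:1].CCN(C)[C:6]#[N:9]>>CCN(C)[c:6]1[o:1][n:3][c:8](C(F)(F)F)[n:9]1`. The other molecule, `CCN(C)[C:6]#[N:9]`, is the same in both. The group sits directly on a reacting atom: C8-N9 forms at the carbon that bears it, while O1-C6 forms at the far side of the new ring. C8-N3 and N9-C6 are both triple as drawn in the reactants. The drawn product has a five-membered ring.

What has to be known? Does the group alter the barrier at all, and in which direction? Does it reach only the bond at its own carbon, or also the bond across the ring? And where does the step end?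

The barrier comes before everything else. What follows is electronic energy at ωB97M-V/def2-TZVP on geometries from B3LYP-D3(BJ)/def2-SVP in the gas phase wherever nothing else is named, with each barrier counted from the separated molecules. From the hydrogen member to the trifluoromethyl member the barrier in electronic energy above the separated molecules at ωB97M-V/def2-TZVP//B3LYP-D3(BJ)/def2-SVP in the gas phase goes down by 3.0 kcal/mol, from 13.9 kcal/mol to 10.9 kcal/mol.

A sceptic now wants to see the saddle point of each member, bond by bond. The terms need fixing here: the charges are IAO charges and the bond orders are of Wiberg's kind, in the IAO basis, at B3LYP-D3(BJ)/def2-SVP. The inquiry starts at the carbon bearing the group, with C8-N9, and then moves across the ring to O1-C6. How far has each bond come in each member, and what has happened to the charges at O1 and C6? The two members are about the same in the share of its change in bond order that C8-N9 has made, the share of its change in bond order that O1-C6 has made, the charge on O1 and the charge on C6, all at the transition state.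

That leaves the atoms of the bond at the group's own carbon. What charge does C8 carry? The charge on C8 at the transition state of the trifluoromethyl member, 0.03 e, is more positive than that at the transition state of the hydrogen member, -0.05 e. And what of N9, the other end of C8-N9? The hydrogen member shows a charge of -0.31 e on N9 at the transition state of the hydrogen member, against a charge of -0.29 e on N9 at the transition state of the trifluoromethyl member.

Where on the path do these saddle points lie? In the calculation, the transition state is early in both members.

Where does the step end? The reaction energy in electronic energy between the separate, relaxed molecules of the two sides at ωB97M-V/def2-TZVP//B3LYP-D3(BJ)/def2-SVP in the gas phase for the hydrogen member, -68.3 kcal/mol, is higher than that for the trifluoromethyl member, -74.4 kcal/mol.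

Does the difference in barrier hang on the method? The calculation also has both barriers from the method of the geometries: the barrier in electronic energy above the separated molecules at B3LYP-D3(BJ)/def2-SVP in the gas phase for the trifluoromethyl member, 6.7 kcal/mol, is lower than that for the hydrogen member, 9.5 kcal/mol.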